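One group is the whole difference, so I pin it down. The fluoro reaction as drawn is `C/[CH:2]=[CH:7]/[CH:4]=[CH2:5].FC[CH:3]=[O:9]>>C[C@H:2]1[CH:7]=[CH:4][CH2:5][C@H:3](CF)[O:9]1`. The diene `C/[CH:2]=[CH:7]/[CH:4]=[CH2:5]` is common to both reactions. The aldehyde partner carries the change: `[O:9]=[CH:3]CF` has the fluoro group on the carbon next to C3, and `COCCC=O` has the methoxymethyl group on that same carbon.

Now I place that carbon. Two bonds form, C5-C3 and C2-O9, and a ring of six atoms closes. C3-O9, C2-C7 and C4-C5 each drop to a single bond. C4-C7 rises to a double bond. So C3 is a reacting atom, and the varied group sits on its neighbour, one carbon away from it and on neither new bond.

That leaves me three questions. How high is the barrier in each member? Does either new bond respond to the swap? Where does each reaction end?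

I take the barrier now, and I fix the terms for it: unless something else is named, an energy here is an electronic energy at ωB97M-V/def2-TZVP on geometries from B3LYP-D3(BJ)/def2-SVP in the gas phase and a barrier is counted from the separated molecules. On that footing, going from the fluoro member to the methoxymethyl member raises the barrier in electronic energy above the separated molecules at ωB97M-V/def2-TZVP//B3LYP-D3(BJ)/def2-SVP in the gas phase by 4.9 kcal/mol, from 20.6 kcal/mol to 25.5 kcal/mol.

Next I look at each transition state in turn. The fluoro member has its reacting atoms in a ring of six, exo. The methoxymethyl member has its reacting atoms in a ring of six, exo.

I need one more convention before I read the bonds: bond orders are Wiberg bond orders in the IAO basis and charges are IAO charges, at B3LYP-D3(BJ)/def2-SVP.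

The changed group stands one carbon away from C3. The bond to ask about now is C5-C3, and then C2-O9. Which of the two has come further in the fluoro member? In the calculation, C5-C3 is further along than C2-O9 at the transition state of the fluoro member.

Now I set the members side by side, bond by bond and atom by atom. Here the two members are about the same in the share of its change in bond order that C5-C3 has made, the share of its change in bond order that C2-O9 has made, the charge on C5, the charge on C2, the charge on C3 and the charge on O9, all at the transition state.

On to the end of the step, with the ring closed in each member. For the two products, the reaction energy in electronic energy between the separate, relaxed molecules of the two sides at ωB97M-V/def2-TZVP//B3LYP-D3(BJ)/def2-SVP in the gas phase for the fluoro member, -30.2 kcal/mol, is lower than that for the methoxymethyl member, -28.5 kcal/mol.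

One comparison remains, the barrier from the method that made the geometries. There, the barrier in electronic energy above the separated molecules at B3LYP-D3(BJ)/def2-SVP in the gas phase for the methoxymethyl member, 20.8 kcal/mol, is higher than that for the fluoro member, 15.0 kcal/mol.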